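`C[BH-:4](C)[N+:6](c1cccc(Cl)c1)=[CH2:1]>>C[B:4](C)[N:6](c1cccc(Cl)c1)[CH3:1]`

`C[BH-:4](C)[N+:6](C(F)(F)F)=[CH2:1]>>C[B:4](C)[N:6](C(F)(F)F)[CH3:1]`

As drawn, from left to right, either reaction is a hydride shift from boron to carbon in the Lewis adduct of a borane and an imine.

Same in both: a boron, B4, carrying two methyl groups and the hydrogen H4, is bonded to N6, and N6 is double-bonded to the methylene carbon C1. As drawn, B4 has a formal negative charge and N6 a formal positive charge, so each reactant is neutral overall. The reacting core is identical in the 3-chlorophenyl member and the trifluoromethyl member. H4 leaves boron for carbon: the H4-C1 bond forms and the B4-H4 bond breaks. In the same step C1-N6 drops to a single bond. B4-N6 is drawn as a single bond on both sides. The one change is the third substituent on N6. In the 3-chlorophenyl member it is a benzene ring joined through one ring carbon, with chlorine at the meta position; in the trifluoromethyl member it is a carbon bearing three fluorines. Either way the group stands directly on N6, which is next to both C1 and B4; it stands on neither end of the shift of H4. The products carry no formal charges: C1 is now a methyl group on N6, B4 is three-coordinate with its two methyl groups and N6, and the group on N6 is unchanged.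

At 1.0 kcal/mol or less a gap counts as too close to call; no structure is optimised anew for either level: the geometries are those of B3LYP-D3(BJ)/def2-SVP; both members' barriers are counted from the reactant at its lowest located minimum; the numbers compared are electronic energies in the gas phase. At B3LYP-D3(BJ)/def2-SVP the barrier is 24.6 kcal/mol for the 3-chlorophenyl member and 18.4 kcal/mol for the trifluoromethyl member: the trifluoromethyl member has the lower barrier, by 6.2 kcal/mol. For the 3-chlorophenyl member the barrier at ωB97M-V/def2-TZVP is 24.9 kcal/mol, for the trifluoromethyl member it is 17.8 kcal/mol; between the two lies a gap of 7.1 kcal/mol, the trifluoromethyl member being the lower. Between B3LYP-D3(BJ)/def2-SVP and ωB97M-V/def2-TZVP the two barriers move by +0.3 kcal/mol (the 3-chlorophenyl member) and -0.6 kcal/mol (the trifluoromethyl member); the gap, the trifluoromethyl member's barrier less the 3-chlorophenyl member's, goes from -6.2 kcal/mol to -7.1 kcal/mol: a move of 0.9 kcal/mol. Among 130 counted pairs that 95 reactions of the class form, a gap moves by 0.8 kcal/mol in the median where a barrier moves by 0.7 kcal/mol (sizes alone), and by 1.5 kcal/mol or less in eight pairs of ten; the order that is called at B3LYP-D3(BJ)/def2-SVP, in 83 pairs, stands at ωB97M-V/def2-TZVP in 69, is turned round in none and is too close to call in 14; this pair is among those counted. As for a further pair of this class, the estimate of the gap at ωB97M-V/def2-TZVP is the gap at B3LYP-D3(BJ)/def2-SVP, to within 1.5 kcal/mol in eight cases of ten; a barrier's own median move, 0.7 kcal/mol, does not exceed a gap's 0.8 kcal/mol; none of these numbers says how accurate either level is. With 0.9 kcal/mol, the move of this pair's gap lies within the allowance of 1.5 kcal/mol; and the order stands: the lower barrier is the trifluoromethyl member's at B3LYP-D3(BJ)/def2-SVP and at ωB97M-V/def2-TZVP.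

How often such an estimate holds was counted on some computed cases of the class; for further cases it may hold less often.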